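Start with the groups on the reacting atoms, and keep the step in front of you: `C[C:1](C)=[N+:7]=[N-:2].C[C:4]#[C:8]C1CCC1>>C[C:1]1(C)[N:7]=[N:2][C:4](C)=[C:8]1C1CCC1`. C1 carries two methyl groups, N7 stands next to it, and N2 sits at the end of the chain. C4 carries a methyl group, C8 carries a cyclobutyl ring, and the two share a triple bond. What has to change? C1-C8 forms and N2-C4 forms, so a five-membered ring closes. C1-N7 drops to a single bond, and C8-C4 drops to a double bond.

The step drawn here, read from left to right, is a 1,3-dipolar cycloaddition of a diazo compound to an alkyne.

How high should the barrier be? The forecaster reasoned that the two methyl groups would raise the filled orbital of the dipole and make it a better nucleophilic partner. It expected the dialkyl alkyne to be neither a strong acceptor nor a strong donor, which would leave a moderate orbital gap. It reasoned that joining the substituted centers C1 and C8 would push the barrier up. The forecaster judged that this gain and this penalty would have to be weighed against each other.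

And the energy of the whole step? The forecaster reasoned that consuming the diazo function and turning a triple bond into a double bond would be downhill. It expected the new ring with its two double bonds to temper that release.

Now you need a convention for the numbers. The level is ωB97M-V/def2-TZVP//B3LYP-D3(BJ)/def2-SVP in the gas phase, the energies are given in electronic energy and a barrier is counted from the separated molecules, unless something else is named.

So how high is the climb? The calculation gives a barrier of 15.2 kcal/mol at ωB97M-V/def2-TZVP//B3LYP-D3(BJ)/def2-SVP in the gas phase, in electronic energy, above the separated molecules. The blind forecast of 18.0 kcal/mol for the barrier in electronic energy above the separated molecules at ωB97M-V/def2-TZVP//B3LYP-D3(BJ)/def2-SVP in the gas phase lies 2.8 kcal/mol over the calculated value.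

What happens if you change only the method? Keeping the structures of the saddle point and of the minima on both sides as B3LYP-D3(BJ)/def2-SVP gave them, the barrier in electronic energy above the separated molecules in the gas phase is 12.4 kcal/mol at B3LYP-D3(BJ)/def2-SVP, 20.2 kcal/mol at B3LYP/6-31G(d), 15.1 kcal/mol at M06-2X/6-311+G(d,p), 17.5 kcal/mol at M06-2X/def2-TZVP and 15.2 kcal/mol at ωB97M-V/def2-TZVP. Take the shifts one at a time. Going from B3LYP-D3(BJ)/def2-SVP to B3LYP/6-31G(d)//B3LYP-D3(BJ)/def2-SVP, in electronic energy in the gas phase, raises the barrier, counted from the separated molecules, by 7.8 kcal/mol. Next, going from B3LYP-D3(BJ)/def2-SVP to M06-2X/6-311+G(d,p)//B3LYP-D3(BJ)/def2-SVP, in electronic energy in the gas phase, raises the barrier, counted from the separated molecules, by 2.7 kcal/mol. Then going from B3LYP-D3(BJ)/def2-SVP to M06-2X/def2-TZVP//B3LYP-D3(BJ)/def2-SVP, in electronic energy in the gas phase, raises the barrier, counted from the separated molecules, by 5.1 kcal/mol.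

What does a surrounding medium do? At B3LYP-D3(BJ)/def2-SVP, in electronic energy, a conductor-like polarizable continuum model of acetonitrile in place of the gas phase raises the barrier, counted from the separated molecules, by 1.5 kcal/mol, and at B3LYP-D3(BJ)/def2-SVP, in electronic energy, the SMD (solvation model based on density) continuum model of acetonitrile in place of the gas phase raises the barrier, counted from the separated molecules, by 1.7 kcal/mol. For the second solvent, at B3LYP-D3(BJ)/def2-SVP, in electronic energy, a conductor-like polarizable continuum model of toluene in place of the gas phase moves the barrier, counted from the separated molecules, by 0.9 kcal/mol: the two values count as about the same. Then at B3LYP-D3(BJ)/def2-SVP, in electronic energy, the SMD (solvation model based on density) continuum model of toluene in place of the gas phase raises the barrier, counted from the separated molecules, by 1.6 kcal/mol.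

Where does the step lead? The path ends with a reaction energy of -54.8 kcal/mol at ωB97M-V/def2-TZVP//B3LYP-D3(BJ)/def2-SVP in the gas phase, in electronic energy, between the minima at the two ends of the path. The geometry's own method has a reaction energy of -48.7 kcal/mol at B3LYP-D3(BJ)/def2-SVP in the gas phase, in electronic energy, between the minima at the two ends of the path. The two sides also show a reaction energy of -58.7 kcal/mol at ωB97M-V/def2-TZVP//B3LYP-D3(BJ)/def2-SVP in the gas phase, in electronic energy, between the separate, relaxed molecules of the two sides. The blind forecast of -44.0 kcal/mol for the reaction energy in electronic energy between the separate, relaxed molecules of the two sides at ωB97M-V/def2-TZVP//B3LYP-D3(BJ)/def2-SVP in the gas phase lies 14.7 kcal/mol over the calculated value.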